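Nothing here is taken on trust, so the reading starts at the reactant end of the path, with the structures as drawn: `[BH3-:3][NH3+:1].C/[CH:6]=[N:7]/c1ccc(F)cc1>>[BH2:3][NH2:1].C[CH2:6][NH:7]c1ccc(F)cc1`. As drawn, from left to right, this step is a transfer of two hydrogens from an amine borane to an imine.

Check the drawing atom by atom. On the left, B3 and N1 are bonded, B3 has a formal negative charge and N1 a formal positive one; H3 is bonded to B3 and H1 to N1. In the imine, C6 carries the methyl group and is double-bonded to N7, and N7 carries the fluorinated benzene ring. The drawing asks for two new bonds, H1-N7 and H3-C6, and for two bonds to break, H1-N1 and B3-H3. C6-N7 drops to a single bond. On the far side of the arrow, B3 keeps N1 and two hydrogens, and N1 keeps two hydrogens of its own. C6 keeps the methyl group and takes up H3, while N7 keeps the ring and takes up H1. The ring and the methyl group are drawn alike on both sides.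

A drawing carries no numbers, so the terms come next. The level is B3LYP-D3(BJ)/def2-SVP in the gas phase and the energies are given in electronic energy, unless something else is named; a barrier is counted from the complex of the two partners. Also, by bond order is meant the Wiberg bond order in the IAO basis.

The test lies with the two moving hydrogens, H1 and H3. What are H1-N7 and H3-C6 at a point on the climb, and how much of H1-N1 and B3-H3 remains there? At 23% of the stretch of the path in which the bonds change the electronic energy at B3LYP-D3(BJ)/def2-SVP in the gas phase is 10.8 kcal/mol above the complex of the two partners, with H1-N7 at 1.64 Å (bond order 0.16), H3-C6 at 1.79 Å (0.13), H1-N1 at 1.06 Å (0.74), B3-H3 at 1.24 Å (0.82).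

Where on the way does the transition state lie? The transition state comes at 46% of the stretch of the path in which the bonds change. And judged by H1-N7, H3-C6, H1-N1 and B3-H3 all at once, what kind of transition state is this? Judged by how far the bond changes have come at the transition state, 39% on average (under 40% early, over 60% late), the transition state is early; the per cent of the stretch says where it lies on the way, which is another measure.

A sceptic wants the height of that pass. How high is it? The calculation finds a barrier in electronic energy above the complex of the two partners at B3LYP-D3(BJ)/def2-SVP in the gas phase that comes to 15.9 kcal/mol. Right beside it stands a barrier in electronic energy above the complex of the two partners at ωB97M-V/def2-TZVP//B3LYP-D3(BJ)/def2-SVP in the gas phase that comes to 20.6 kcal/mol.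

The path runs in one stage.

Past the pass, what has become of H1 and H3? Do H1-N1 and B3-H3 still hold anything, and are H1-N7 and H3-C6 real bonds yet? At 75% of the stretch of the path in which the bonds change the electronic energy at B3LYP-D3(BJ)/def2-SVP in the gas phase is 5.6 kcal/mol below the complex of the two partners, with H1-N7 at 1.03 Å (bond order 0.81), H3-C6 at 1.13 Å (0.80), H1-N1 at 1.78 Å (0.09), B3-H3 at 1.70 Å (0.14).

The point at 75% of that stretch is not the path's end: its energy stands 17.7 kcal/mol above the minimum at the product end of the path. The step as a whole comes out with a reaction energy in electronic energy between the minima at the two ends of the path at B3LYP-D3(BJ)/def2-SVP in the gas phase that comes to -23.3 kcal/mol.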